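`C1(c2cscc2)=C[C@H]2[CH2:1][N:6]([CH2:2][C@H]2C1)[C:4](/[CH:3]=[CH:7]/c1cnc2NC(OCc2c1)=O)=[O:5]`

How high is the barrier to turning this amide? Start with the drawing and find the bond that moves, C4-N6.

`C1(c2cscc2)=C[C@H]2[CH2:1][N:6]([CH2:2][C@H]2C1)[C:4](/[CH:3]=[CH:7]/c1cnc2NC(OCc2c1)=O)=[O:5]`

You see C4 holding O5 and C3, and C3 joined to C7 in a vinyl arm that runs out to a pyridine ring fused to a cyclic carbamate. N6 closes a ring through C1 and C2, and that ring is fused to a second one carrying an alkene and a thienyl group. No bond forms or breaks: this is a rotation around the bond from carbon to nitrogen of a tertiary amide. Which atom faces O5 as you go? In the starting form C2 stands on the side of O5, and in the final form C1 does. Both energies and geometries were taken from OrbMol v2, a neural network potential.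

The forecaster had the drawing, the type of step and a note on the start, and no number. It read C4-N6 as a classic partial double bond, whose turning would break the donation of the nitrogen lone pair into the carbonyl, leaving that pair roughly in the amide plane at the top of the barrier, with the nitrogen pyramidalised and the axis stretched. The ring, it reasoned, pinned C1 and C2 back and kept N6 well suited to donation, which argued for a fairly high barrier among tertiary amides. Against this, the vinyl group on C4 already competed for the electron demand of the carbonyl, and that conjugation survived the turn and partly made up for the lost donation, which trimmed the barrier a little. With nothing around the molecule in the gas phase to steady its polar starting form, the forecaster settled on a moderate height. The starting and final forms differed only in which methylene, C1 or C2, sat beside O5, and the remote alkene and thienyl group could act only through a weak dipole or conformational difference, so it judged the forms almost equal in energy.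

What did the calculation find? Barriers count from the starting minimum, as gas-phase electronic energy, where nothing else is named. The turn passes over a saddle point 11.5 kcal/mol above the start in electronic energy. The path started from one starting conformer. The same path carries a barrier of 12.0 kcal/mol in free energy (298 K, one atmosphere, Grimme's treatment of low modes) and a return barrier of 10.4 kcal/mol in electronic energy. Where does it finish? The end lies 1.1 kcal/mol above the start in electronic energy, and the free energy of the step at 298 K comes to 0.9 kcal/mol.

Now follow the geometry. In the starting form C4-N6 is 1.36 Å, at the top of the barrier 1.44 Å, in the final form 1.36 Å. How does N6 respond? The sum of the three bond angles at N6 goes from 358° in the starting form to about 330° at the top of the barrier and to 356° in the final form. Only one of the two ways over the top was followed. Where do the ring methylenes go? At the top of the barrier the dihedral angle O5-C4-N6-C1 comes to 59°; it is about 165° in the starting form and about 0° in the final form. The torsion O5-C4-N6-C2 is about 0° in the starting form, -58° at the top of the barrier and about -160° in the final form. At the top of the barrier C2 and C1 straddle the carbonyl plane and lean toward O5. C4-O5 measures 1.21 Å at the top of the barrier, against 1.22 Å in the starting form and 1.22 Å in the final form, and C4-C3 is 1.49 Å in the starting form, 1.47 Å at the top of the barrier and 1.49 Å in the final form. Does the vinyl arm stay put? The tilt about C3-C4, counted from flat, goes from about 45° in the starting form to about 0° at the top of the barrier and to about 50° in the final form, and the group joined through C3-C4 turns as well.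

How did the forecast fare? The guess of 16.0 kcal/mol for the barrier in electronic energy turned out 4.5 kcal/mol too high. The forecast of 0.1 kcal/mol for the end minus the start in electronic energy turned out 1.0 kcal/mol too low. For the axis at the transition state the guess, 1.44 Å, equals what was computed. OrbMol v2 approximates ωB97M-V/def2-TZVPD.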